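Faced with `O=c1o[cH:4][cH:1][cH:3][cH:5]1.CCOC(=O)/[CH:9]=[CH:8]/C>>CCOC(=O)[C@H:9]1[C@H:4]2OC(=O)[C@H:5]([CH:3]=[CH:1]2)[C@@H:8]1C`, the forecaster thought of the six-membered ring as a sluggish reaction partner.

As drawn, from left to right, this step is a Diels-Alder reaction of a 2-pyrone with an alkene.

Partner A is `O=c1[cH:5][cH:3][cH:1][cH:4]o1`, which bears C1, C3, C4 and C5, and partner B is `C/[CH:8]=[CH:9]/C(=O)OCC`, which bears C8 and C9.

What must change? In partner A, C4 is bonded to the ring oxygen and C5 to the ring carbonyl carbon, with C1 and C3 between them. In partner B, the ester group stands on C9 and the methyl group on C8. Two new bonds form, C5-C8 and C4-C9. C8-C9 drops to a single bond, and in the ring C3-C1 rises to a double bond while C5-C3 and C1-C4 drop to single bonds.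

How high should the barrier be? The forecaster reasoned that the ring oxygen and the carbonyl group would give the ring some delocalization. That delocalization would have to be given up on the way to the transition state. Partner B was expected to be only a moderate reactant. Its ester group should activate the double bond, but the methyl group on C8 should donate electron density. The forecaster concluded that both partners would push the barrier upward.

How long should the two forming bonds be? The forecaster mistook C4 for the more electron-rich end of the ring, which in this pyrone is C5. On that mistaken premise, the bond from C4 to C9 should be the more advanced and the shorter of the two. By the same mistake, C5 was taken to be less nucleophilic beside the ring carbonyl, though it is the more nucleophilic end. C5-C8 should also be the longer bond, since it must reach the carbon with the methyl group. The forecaster pictured a central transition state, since neither bond should be very short and the ring geometry should be only partly developed.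

How high is the barrier, then? What follows is electronic energy at ωB97M-V/def2-TZVP on geometries from B3LYP-D3(BJ)/def2-SVP in the gas phase wherever nothing else is named, with each barrier counted from the separated molecules. In the calculation, the barrier in electronic energy above the separated molecules in the gas phase, always with the saddle point and the minima on both sides as optimised at B3LYP-D3(BJ)/def2-SVP, comes to 13.8 kcal/mol at B3LYP-D3(BJ)/def2-SVP, 27.7 kcal/mol at B3LYP/6-31G(d), 15.9 kcal/mol at PBE0-D3(BJ)/def2-TZVP, 22.5 kcal/mol at ωB97X-D/def2-TZVP and 19.1 kcal/mol at ωB97M-V/def2-TZVP. The blind forecast of 24.5 kcal/mol for the barrier in electronic energy above the separated molecules at ωB97M-V/def2-TZVP//B3LYP-D3(BJ)/def2-SVP in the gas phase was 5.4 kcal/mol too high.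

What does the climb cost each partner? The electronic distortion energy of partner A at B3LYP-D3(BJ)/def2-SVP in the gas phase, 23.6 kcal/mol, is larger than that of partner B, 14.6 kcal/mol. The contact between them brings an electronic interaction energy of -24.5 kcal/mol between the two distorted partners at the transition state at B3LYP-D3(BJ)/def2-SVP in the gas phase. Between the frontier orbitals, the gap from the HOMO of partner A to the LUMO of partner B at B3LYP-D3(BJ)/def2-SVP, 5.6 eV, and the gap from the HOMO of partner B to the LUMO of partner A at B3LYP-D3(BJ)/def2-SVP, 5.5 eV, are about the same.

Where does the step end? The calculation has a reaction energy in electronic energy between the separate, relaxed molecules of the two sides at ωB97M-V/def2-TZVP//B3LYP-D3(BJ)/def2-SVP in the gas phase that comes to -28.2 kcal/mol.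

What does a surrounding medium do? Going from the gas phase to a conductor-like polarizable continuum model of toluene at B3LYP-D3(BJ)/def2-SVP, in electronic energy, moves the barrier, counted from the separated molecules, by 0.9 kcal/mol, which counts as about the same. Going from the gas phase to a conductor-like polarizable continuum model of acetonitrile at B3LYP-D3(BJ)/def2-SVP, in electronic energy, raises the barrier, counted from the separated molecules, by 1.5 kcal/mol.

What does the transition state look like? It has a single imaginary frequency of 483i cm-1. Take the bond at C5. The optimised structure has a C5-C8 distance of 2.19 Å at the transition state. The forecast of 2.35 Å for C5-C8 was 0.16 Å too long. At C4 the calculation has a C4-C9 distance of 2.19 Å. The forecast of 2.20 Å for C4-C9 was 0.01 Å too long, which counts as a hit.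

How far have the bonds come? Bond orders are Wiberg bond orders in the IAO basis and charges are IAO charges, at B3LYP-D3(BJ)/def2-SVP. The transition state has C5-C8 with a bond order of 0.40 at the transition state and C4-C9 with a bond order of 0.38. Within the ring it has C3-C1 with a bond order of 1.50, C5-C3 with a bond order of 1.33 and C1-C4 with a bond order of 1.34. On partner B it has C8-C9 with a bond order of 1.39. C5-C8 and C4-C9 are about equally far along at the transition state, with a synchronicity of 0.97 at the transition state. The path runs in one stage. C5-C8 has covered 42% of the way to its product bond order at the transition state, and C4-C9 has covered 40% of the way to its product bond order. On average the two forming bonds stand at 41% of their change in bond order. The blind forecast that the transition state would be central holds: the transition state is central.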